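`COC[C@:5]1(C)[CH2:4][C:6](=O)[O:8]1`

The bonds that change are C4-C5, O8-C6, C4-C6 and C5-O8, all between labelled atoms of the reaction as drawn: `COC[C@:5]1(C)[CH2:4][C:6](=O)[O:8]1>>COC[C:5](C)=[O:8].O=[C:6]=[CH2:4]`. As drawn, from left to right, this step is a [2+2] cycloreversion of a beta-lactone to a ketene and a carbonyl compound. The reactant `COC[C@:5]1(C)[CH2:4][C:6](=O)[O:8]1` contains a four-membered ring of C4, C5, C6 and O8. Each ring atom has two ring neighbours: C4 is joined to C5 and C6, C6 to C4 and O8, and O8 to C6 and C5. C4 is a methylene carbon with two hydrogens. C6 is the carbonyl carbon of the lactone and carries an unlabelled exocyclic oxygen by a double bond, which stays in place throughout the step. C5 is a quaternary stereocentre: beyond C4 and O8 it bears a methyl group and a methoxymethyl group, and neither group takes part in the bond changes. C4-C5 breaks and O8-C6 breaks. These two bonds are opposite edges of the ring, so the ring comes apart into two separate molecules, one holding C4 and C6, the other holding C5 and O8. No bond forms between atoms that are unbonded in the reactant: C4-C6 rises to a double bond, and C5-O8 rises to a double bond. In the ketene `[CH2:4]=[C:6]=O`, C6 now has double bonds to C4 and to its oxygen, and C4 is a methylene end. In the ketone `COC[C:5](C)=[O:8]`, C5 is a carbonyl carbon with O8 as its oxygen and is no longer a stereocentre. On geometries from B3LYP-D3(BJ)/def2-SVP throughout: electronic energies in the gas phase, with barriers from the reactant at its lowest located minimum. This step's barrier reads 52.9 kcal/mol at B3LYP-D3(BJ)/def2-SVP and 49.7 kcal/mol at B3LYP-D3(BJ)/def2-TZVP, a move by -3.2 kcal/mol. Of its class 161 steps are computed alike: for them that move has a median of -2.7 kcal/mol, and eight of ten lie between -3.6 kcal/mol and -2.3 kcal/mol: this step lies inside that span. For a next step of this class computed alike: add the class's median to the barrier at B3LYP-D3(BJ)/def2-SVP and allow for 0.9 kcal/mol: so near the sum came to the barrier at B3LYP-D3(BJ)/def2-TZVP in eight of ten or more of these steps. On this step itself 52.9 kcal/mol with the median added gives 50.2 kcal/mol, 0.5 kcal/mol from the 49.7 kcal/mol at B3LYP-D3(BJ)/def2-TZVP: within that allowance. On the same geometries the more reliable ωB97M-V/def2-TZVP gives this step a barrier of 56.8 kcal/mol.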